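Read the groups at the reacting atoms off the drawing, and you have most of this case in front of you: `C[C:4](=[O:7])[SiH2:3]c1ccccc1Cl>>C[C:4][O:7][SiH2:3]c1ccccc1Cl`. What does C4 carry on the left? It has three neighbours: a methyl group, O7 through a double bond, and Si3. That is a carbonyl carbon with silicon attached directly to it. O7 is bound to C4 alone. And Si3? It bears two hydrogens, C4 and a benzene ring. That six-membered ring has a chlorine atom on the carbon next to the ring carbon bound to Si3. The step drawn here, read from left to right, is a 1,2-shift of silicon from carbon to oxygen in an acylsilane.

Which bonds change, then? You need three labels to answer that, and all three bonds lie among the atoms Si3, C4 and O7. The Si3-O7 bond forms. The Si3-C4 bond breaks. The C4-O7 bond drops to a single bond. Where do the other groups stand in all this? The methyl group stays on C4, and the two hydrogens and the chlorinated ring stay on Si3. Now look at the right-hand side. What is new there is the link from silicon to oxygen, with O7 as the bridge between Si3 and C4. C4 now bears two single bonds, one to the methyl group and one to O7, and it carries no hydrogen. Neither side of the drawing shows a formal charge.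

Gas phase, electronic energies, barriers from the reactant at its lowest located minimum; the geometries come from B3LYP-D3(BJ)/def2-SVP. At M06-2X/def2-TZVP this step's barrier is 30.4 kcal/mol, at ωB97M-V/def2-TZVP 30.5 kcal/mol: a move by +0.1 kcal/mol. In its class, 81 steps computed alike, the same change comes to -0.2 kcal/mol in the median and to between -0.4 kcal/mol and +0.1 kcal/mol in eight of ten: this step lies at the upper edge of that span. Between M06-2X/def2-TZVP and ωB97M-V/def2-TZVP the class's median move is small, -0.2 kcal/mol: on a next step of this class computed alike it is the allowance that counts: 0.3 kcal/mol around the barrier at M06-2X/def2-TZVP with the median added, as in eight of ten or more of these steps. For this step the sum is 30.2 kcal/mol and the barrier at ωB97M-V/def2-TZVP 30.5 kcal/mol: 0.3 kcal/mol apart, within the allowance; taken as it is, the barrier at M06-2X/def2-TZVP misses that at ωB97M-V/def2-TZVP by 0.1 kcal/mol; this step is one of the 81 steps counted.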